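In `COC(=O)c1ccc(-[c:9]2[n:5][s:8][c:2](=O)[o:7]2)cc1>>COC(=O)c1ccc([C:9]#[N+:5][S-:8])cc1.O=[C:2]=[O:7]`, the bonds that have to break are C9-O7 and S8-C2, and the drawing marks no bond that forms. As drawn, from left to right, this step is a loss of carbon dioxide from a 1,3,4-oxathiazol-2-one to a nitrile sulfide. The five-membered ring of the reactant runs C9, N5, S8, C2, O7 and back to C9. C9 carries the benzene ring with the ester group at the para position, and C2 carries a carbonyl oxygen. Breaking C9-O7 and S8-C2 opens this ring at two places and leaves two fragments. C2 departs with both of its oxygens as carbon dioxide, while C9, N5 and S8 stay on the benzene ring as a chain. N5 is bonded to C9 and to S8 on both sides, and the ester group is drawn alike on both sides. C2-O7 rises to a double bond in the carbon dioxide. C9-N5 is a ring bond on the left and a triple bond on the right, where N5 bears a formal positive charge and S8 a formal negative one.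

The saddle point of this step and the minima on both sides were optimised at B3LYP-D3(BJ)/def2-SVP. The two further levels, M06-2X/def2-TZVP and PBE0-D3(BJ)/def2-TZVP, are single points on those structures, taken here one after the other. How high is the saddle point, what is the reaction energy, and how far do these numbers differ from level to level? Energies are given in electronic energy at B3LYP-D3(BJ)/def2-SVP in the gas phase, unless something else is named, and a barrier is counted from the reactant at its lowest located minimum. The optimisation level itself yields a barrier of 34.1 kcal/mol in electronic energy above the reactant at its lowest located minimum at B3LYP-D3(BJ)/def2-SVP in the gas phase. For the step as a whole, the calculation has a 14.3 kcal/mol reaction energy in electronic energy between the separate, relaxed molecules of the two sides at B3LYP-D3(BJ)/def2-SVP in the gas phase.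

What does M06-2X/def2-TZVP give for the same step? Its single points yield a barrier of 41.0 kcal/mol in electronic energy above the reactant at its lowest located minimum at M06-2X/def2-TZVP//B3LYP-D3(BJ)/def2-SVP in the gas phase. Beside this barrier stands a 17.4 kcal/mol reaction energy in electronic energy between the separate, relaxed molecules of the two sides at M06-2X/def2-TZVP//B3LYP-D3(BJ)/def2-SVP in the gas phase. Going from B3LYP-D3(BJ)/def2-SVP to M06-2X/def2-TZVP//B3LYP-D3(BJ)/def2-SVP, in electronic energy in the gas phase, raises the barrier, counted from the reactant at its lowest located minimum, by 6.8 kcal/mol.

And PBE0-D3(BJ)/def2-TZVP? Here the saddle point comes out with a barrier of 41.3 kcal/mol in electronic energy above the reactant at its lowest located minimum at PBE0-D3(BJ)/def2-TZVP//B3LYP-D3(BJ)/def2-SVP in the gas phase. The two sides of the step are separated by a 20.9 kcal/mol reaction energy in electronic energy between the separate, relaxed molecules of the two sides at PBE0-D3(BJ)/def2-TZVP//B3LYP-D3(BJ)/def2-SVP in the gas phase. Going from B3LYP-D3(BJ)/def2-SVP to PBE0-D3(BJ)/def2-TZVP//B3LYP-D3(BJ)/def2-SVP, in electronic energy in the gas phase, raises the barrier, counted from the reactant at its lowest located minimum, by 7.2 kcal/mol.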